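By which four paths can `C[C:5]1=[CH:4][CH:7]=[CH:8]C1` and `CC(=O)OC[CH:3]=[O:6]` join, what barrier does each path have, and what goes with that barrier?

The ring in which the bonds change holds six atoms: C5, C4, C7 and C8 of the diene, and C3 and O6 of the aldehyde group of the dienophile. C5 carries the methyl group, C3 carries the acetoxymethyl group, and a methylene carbon links C5 to C8 in the five-membered ring of the diene. Two bonds form, one at each end of the diene, and the two ends differ: C5 bears the methyl group and C8 a hydrogen. In the ortho orientation the new bonds are C5-C3 and C8-O6, as in `C[C:5]1=[CH:4][CH:7]=[CH:8]C1.CC(=O)OC[CH:3]=[O:6]>>CC(=O)OC[C@@H:3]1[C@:5]2(C)C[C@@H:8]([CH:7]=[CH:4]2)[O:6]1`. In the meta orientation the new bonds are C8-C3 and C5-O6, as in `C[C:5]1=[CH:4][CH:7]=[CH:8]C1.CC(=O)OC[CH:3]=[O:6]>>CC(=O)OC[C@H:3]1[C@@H:8]2C[C@@:5](C)([CH:4]=[CH:7]2)[O:6]1`. Around the ring, C3-O6 drops to a single bond, C5-C4 drops to a single bond, C7-C8 drops to a single bond, and C4-C7 rises to a double bond. Each orientation comes as exo and as endo, with the acetoxymethyl group as the reference group. The four paths are exo ortho, endo ortho, endo meta and exo meta, all from the same two molecules. How long are the new bonds at each transition state? How high is each barrier? Which quantity goes with those barriers?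

On the charges and bonds to come, by bond order is meant the Wiberg bond order in the IAO basis, by charge the IAO charge, at B3LYP-D3(BJ)/def2-SVP.

Take the ortho orientation. The optimised structures show 2.04 Å for C5-C3 and 2.02 Å for C8-O6 at the transition state of the exo ortho path, and next to it 1.97 Å for C5-C3 and 2.06 Å for C8-O6 at the transition state of the endo ortho path. Turn to the meta orientation. Here the calculation has 1.95 Å for C8-C3 and 2.12 Å for C5-O6 at the transition state of the endo meta path, and next to it 1.96 Å for C8-C3 and 2.15 Å for C5-O6 at the transition state of the exo meta path. Which of the two new bonds has come further in the meta paths? C8-C3 is further along than C5-O6 at the transition state of the endo meta path, and at the transition state of the exo meta path, C8-C3 is further along than C5-O6. Where on the path do these saddle points stand? The transition state is central in all four paths.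

With the four geometries in hand, the energies come in. Unless something else is named, barriers are counted from the separated molecules and given in electronic energy, in the gas phase, at ωB97M-V/def2-TZVP//B3LYP-D3(BJ)/def2-SVP. In rising order of the barrier in electronic energy above the separated molecules at ωB97M-V/def2-TZVP//B3LYP-D3(BJ)/def2-SVP in the gas phase: the endo meta path, 14.9 kcal/mol; the exo meta path, 16.5 kcal/mol; the endo ortho path, 18.6 kcal/mol; the exo ortho path, 22.0 kcal/mol.

Set the two meta paths side by side: the barrier in electronic energy above the separated molecules at ωB97M-V/def2-TZVP//B3LYP-D3(BJ)/def2-SVP in the gas phase of the endo meta path lies 1.6 kcal/mol below that of the exo meta path. As for these two, the endo meta path is favoured over the exo meta path, of the paths computed. Across the two orientations, with endo on each side, the barrier in electronic energy above the separated molecules at ωB97M-V/def2-TZVP//B3LYP-D3(BJ)/def2-SVP in the gas phase of the endo meta path lies 3.7 kcal/mol below that of the endo ortho path. The four barriers span a range of 7.1 kcal/mol between the lowest and the highest value of the barrier in electronic energy above the separated molecules at ωB97M-V/def2-TZVP//B3LYP-D3(BJ)/def2-SVP in the gas phase in the series.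

Now the transition states themselves, atom by atom. The endo meta structure carries a charge of -0.14 e on C8 at the transition state of the endo meta path, a charge of 0.16 e on C5 and a charge of 0.14 e on C3. The same three atoms carry a charge of 0.02 e on C5 at the transition state of the endo ortho path, a charge of 0.01 e on C8 and a charge of 0.13 e on C3. And the oxygen atom O6, which receives a new bond in every path? In rising order of the charge on O6 at the transition state: the exo meta path, -0.51 e, and the endo meta path, -0.50 e, about the same; the endo ortho path, -0.46 e, and the exo ortho path, -0.46 e, about the same.

Does the charge on O6 go along with the barrier here?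

Among the four paths, in every pair that differs in both, the lower barrier in electronic energy above the separated molecules at ωB97M-V/def2-TZVP//B3LYP-D3(BJ)/def2-SVP in the gas phase goes with the more negative charge on O6 at the transition state; in two further pairs the barrier differs though that charge does not.

Now the reaction energies. In rising order of the reaction energy in electronic energy between the separate, relaxed molecules of the two sides at ωB97M-V/def2-TZVP//B3LYP-D3(BJ)/def2-SVP in the gas phase: the endo meta path, -16.3 kcal/mol, and the exo meta path, -15.3 kcal/mol, about the same; the endo ortho path, -13.2 kcal/mol, and the exo ortho path, -12.6 kcal/mol, about the same.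

Does the reaction energy go along with the barrier here?

Among the four paths, in every pair that differs in both, the lower barrier in electronic energy above the separated molecules at ωB97M-V/def2-TZVP//B3LYP-D3(BJ)/def2-SVP in the gas phase goes with the lower reaction energy between the separate, relaxed molecules of the two sides; in two further pairs the barrier differs though the reaction energy does not.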